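In `[BH3-:6][NH3+:8]`, boron B6 carries three hydrogens, among them H6, and is bonded to nitrogen N8, which also carries three hydrogens, among them H8; B6 bears a formal negative charge and N8 a formal positive one. In `COC(=O)C[N:5]=[C:3](C)C`, C3 carries two methyl groups and no hydrogen, and it is double-bonded to N5. N5 carries no hydrogen either; its other neighbour is a methylene carbon, and that carbon bears the methyl ester group. The ester group holds none of the bonds drawn as changing. The reaction as drawn is `[BH3-:6][NH3+:8].COC(=O)C[N:5]=[C:3](C)C>>[BH2:6][NH2:8].COC(=O)C[NH:5][CH:3](C)C`. The step drawn here, read from left to right, is a transfer of two hydrogens from an amine borane to an imine.

Two bonds form and two break. H8-N8 breaks and H8-N5 forms, so that N5 receives H8 from N8. B6-H6 breaks and H6-C3 forms, so that C3 receives H6 from B6. C3-N5 drops to a single bond. On the right-hand side, B6 and N8 each keep two hydrogens and bear no formal charge, N5 carries the former H8, and C3 carries the former H6 beside its two methyl groups. Open are the height of the energy on the way and the timing of the bonds that form and break.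

The level is B3LYP-D3(BJ)/def2-SVP in the gas phase and the energies are given in electronic energy, unless something else is named; a barrier is counted from the complex of the two partners. Bond orders are Wiberg bond orders in the IAO basis and charges are IAO charges. For H8 and H6, the atoms to watch, at 25% of the stretch of the path in which the bonds change the electronic energy at B3LYP-D3(BJ)/def2-SVP in the gas phase is 14.4 kcal/mol above the complex of the two partners, with H8-N5 at 1.57 Å (bond order 0.20), H6-C3 at 1.80 Å (0.11), H8-N8 at 1.08 Å (0.70), B6-H6 at 1.24 Å (0.84). Where does the transition state lie on the path? The transition state comes at 40% of the stretch of the path in which the bonds change. In the calculation, the climb comes out as a barrier in electronic energy above the complex of the two partners at B3LYP-D3(BJ)/def2-SVP in the gas phase that comes to 19.5 kcal/mol. Beside it stands a barrier in electronic energy above the complex of the two partners at ωB97M-V/def2-TZVP//B3LYP-D3(BJ)/def2-SVP in the gas phase that comes to 24.3 kcal/mol. How far have the bond changes come at that point? Judged by how far the bond changes have come at the transition state, 39% on average (under 40% early, over 60% late), the transition state is early; the per cent of the stretch says where it lies on the way, which is another measure. And how do the two bonds at H8 stand to each other there, and the two bonds at H6? At the transition state, H8-N8 and H8-N5 are about equally far along, and B6-H6 and H6-C3 are about equally far along at the transition state.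

The path has a single stage. Do H8-N8 and H8-N5 change together or one after the other? Along the path H8-N8 and H8-N5 change together. At which points of the stretch do these two bonds and the pair B6-H6 and H6-C3 reach the middle of their change? H8-N8 reaches half of its change at 42% of the stretch of the path in which the bonds change, and H8-N5 reaches half of its change at 42% of that stretch. At H6, B6-H6 reaches half of its change at 47% of that stretch, and H6-C3 reaches half of its change at 48% of that stretch.

The bonds to look at next are H8-N8 and B6-H6. At 96% of the stretch of the path in which the bonds change the electronic energy at B3LYP-D3(BJ)/def2-SVP in the gas phase is 10.0 kcal/mol below the complex of the two partners, with H8-N5 at 1.02 Å (bond order 0.88), H6-C3 at 1.12 Å (0.83), H8-N8 at 2.15 Å (0.03), B6-H6 at 1.81 Å (0.09). At 96% of that stretch the path is not yet at its end: the energy there lies 8.5 kcal/mol above the minimum at the product end of the path. The calculation gives a reaction energy of -18.5 kcal/mol in electronic energy between the minima at the two ends of the path at B3LYP-D3(BJ)/def2-SVP in the gas phase.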